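I begin with the ring of five reacting atoms at the saddle point of this reaction: `CC(C)/[CH:1]=[S+:5]/[O-:8].CCOC(=O)[C:3]#[CH:2]>>CCOC(=O)[C:3]1=[CH:2][O:8][S:5][C@H:1]1C(C)C`. The ring runs C1, S5, O8, C2, C3 and back to C1. I read the left side. C1 carries the isopropyl group and a hydrogen, and a double bond joins it to S5. S5 bears a positive charge and O8 a negative one. In the second molecule, C3 carries the ethyl ester group, C2 carries a hydrogen, and a triple bond joins them. Now the right side. Two new bonds close the ring: C1-C3 forms and O8-C2 forms. C1-S5 drops to a single bond. C3-C2 drops to a double bond. S5 and O8 stay bonded to each other in the drawn product, which has a five-membered ring.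

As drawn, from left to right, this step is a 1,3-dipolar cycloaddition of a sulfine (a thiocarbonyl oxide) to an alkyne.

I have the step, so I turn to the energies. I take the saddle point and the minima on both sides as optimised at B3LYP-D3(BJ)/def2-SVP. Each other level here is a single point on those geometries. That leaves me with my questions. What does going to B3LYP/6-31G(d) do to the barrier? What does going to M06-2X/6-311+G(d,p) do to it? How high is the barrier at each of the three levels? And what is the reaction energy at each?

I fix the convention now: the level is B3LYP-D3(BJ)/def2-SVP in the gas phase and the energies are given in electronic energy, unless something else is named; a barrier is counted from the separated molecules.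

The shifts come ahead of the barriers, one level at a time. Set against B3LYP-D3(BJ)/def2-SVP, B3LYP/6-31G(d)//B3LYP-D3(BJ)/def2-SVP raises the barrier, counted from the separated molecules, by 10.5 kcal/mol, both in electronic energy in the gas phase. Now the remaining level. Set against B3LYP-D3(BJ)/def2-SVP, M06-2X/6-311+G(d,p)//B3LYP-D3(BJ)/def2-SVP raises the barrier, counted from the separated molecules, by 6.1 kcal/mol, both in electronic energy in the gas phase.

Those are differences. I still need the barriers themselves. I keep the same order and put the geometry's own level at the head. This step has a 4.3 kcal/mol barrier in electronic energy above the separated molecules at B3LYP-D3(BJ)/def2-SVP in the gas phase. Next I write down a 14.8 kcal/mol barrier in electronic energy above the separated molecules at B3LYP/6-31G(d)//B3LYP-D3(BJ)/def2-SVP in the gas phase. For the remaining level the step has a 10.4 kcal/mol barrier in electronic energy above the separated molecules at M06-2X/6-311+G(d,p)//B3LYP-D3(BJ)/def2-SVP in the gas phase.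

Now the other end of the step, the drawn product against the two starting molecules. I hold to the same order. I write down a reaction energy in electronic energy between the separate, relaxed molecules of the two sides at B3LYP-D3(BJ)/def2-SVP in the gas phase that comes to -76.7 kcal/mol. Next comes a reaction energy in electronic energy between the separate, relaxed molecules of the two sides at B3LYP/6-31G(d)//B3LYP-D3(BJ)/def2-SVP in the gas phase that comes to -65.3 kcal/mol. The last entry is a reaction energy in electronic energy between the separate, relaxed molecules of the two sides at M06-2X/6-311+G(d,p)//B3LYP-D3(BJ)/def2-SVP in the gas phase that comes to -72.5 kcal/mol. Outside that comparison, ωB97M-V/def2-TZVP, which benchmarks usually find more accurate, gives this step a barrier of 15.7 kcal/mol and a reaction energy of -62.1 kcal/mol on the same geometries.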